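The forecaster's first thought on seeing `c1(OC)cccc(/[CH:1]=[CH:9]/[C:6](=O)c2oc(C)cc2)c1OC.[S-:5]CC(=O)OC>>[CH:9](=[C:6](/[O-])c1ccc(o1)C)/[C@@H:1](c1c(c(OC)ccc1)OC)[S:5]CC(=O)OC` was that the soft sulfur should be a good match for the soft carbon C1, and that the intrinsic barrier should be small.

Read left to right, the step is a conjugate addition of a thiolate to an unsaturated carbonyl compound.

What do the drawn structures hold? In the reactants S5 carries the negative charge of the thioglycolate thiolate, and its methylene stands next to the ester group. In the substrate the alkene joins C1 to C9. C1 bears the ring with two methoxy groups, and C9 is bonded to the carbonyl carbon C6, which bears the methylfuran ring. In the product C1-S5 is a new bond, C1-C9 and the carbonyl C6-O bond fall to single bonds and C9-C6 becomes a double bond, with the negative charge on the oxygen at C6.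

What might stand against the soft match? The forecaster was given the drawings, the changing bonds, the method and the questions, and no number. The forecaster pictured the thiolate bound to the substrate in the gas phase. It expected part of that binding to be given up as sulfur moved onto C1. It reasoned that the ester group should weaken the thiolate a little. The forecaster argued that the aryl ring on C1 should lose conjugation with the alkene. It expected the two methoxy groups to make C1 less electrophilic. It thought the furan ring should help accept charge in the enolate. The forecaster judged these costs against the soft match and guessed a figure for the barrier. The forecaster expected a long forming bond between C1 and S5 in the transition structure.

How large is the barrier? For the energies, gas-phase electronic energy is meant, measured from the partners' complex. Structures and energies were computed with the neural network potential OrbMol v2. The potential aims to copy ωB97M-V with def2-TZVPD. A small network trained on similar steps at the potential's target DFT level corrected both geometries and energies. The calculation arrives at a 1.1 kcal/mol barrier. The blind guess of 10.0 kcal/mol for the barrier was 8.9 kcal/mol too high. Next comes an energy of reaction of -2.4 kcal/mol between the minima at either end. One arrangement and conformer of the partners was followed, and a lower one is not ruled out.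

What does the transition state look like? For its bonds and charges, GFN2-xTB supplied charges and Wiberg bond orders. The thioglycolate thiolate has given up electron density at the transition state, and the substrate has taken up electron density at the saddle point. The computed structure has a C1-S5 bond order of 0.32 in the transition structure, a C1-C9 bond order of 1.49 and a C9-C6 bond order of 1.20.

How long is the new bond? The product carries C1-S5 measuring 1.93 Å at the path's product end. The transition state has C1-S5 of length 2.47 Å. The guess of 2.40 Å for C1-S5 lay 0.07 Å too short. In one direction, forward or back, the barrier is near the method's error. The saddle point lies below the separated partners.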